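Student: Which bonds have to be made and broken in `[CH2:9]=[O+:5][O-:1].C[C:4](C)=[CH2:3]>>C[C:4]1(C)[CH2:9][O:5][O:1][CH2:3]1`?

Tutor: Two bonds have to be made, C9-C4 and O1-C3, and no pair of atoms bonded on the left comes apart; C9-O5 drops to a single bond, and C4-C3 drops to a single bond. The step drawn here, read from left to right, is a 1,3-dipolar cycloaddition of a carbonyl oxide to an alkene. The carbonyl oxide `[CH2:9]=[O+:5][O-:1]` is a chain of three atoms: C9, a methylene end, is double-bonded to O5, which bears the formal positive charge, and O5 is single-bonded to O1, which bears the formal negative charge. The alkene `[CH2:3]=[C:4](C)C` has a methylene end at C3, and C4 bears two methyl groups. The product `C[C:4]1(C)[CH2:9][O:5][O:1][CH2:3]1` is a neutral five-membered ring with both methyl groups on C4, which stands between C9 and C3, and with O5 and O1 side by side.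

The energies are electronic, in the gas phase; reaction energies are differences between the separate, relaxed molecules of the two sides; one set of geometries, optimised at B3LYP-D3(BJ)/def2-SVP, serves both levels. From B3LYP-D3(BJ)/def2-SVP to B3LYP-D3(BJ)/def2-TZVP this step's reaction energy goes from -64.9 kcal/mol to -58.1 kcal/mol: a shift of +6.8 kcal/mol. In this class, with 241 steps counted, the median shift is +7.1 kcal/mol, with eight of ten between +6.5 kcal/mol and +8.1 kcal/mol; among those counted, this step lies inside that span. For a further step of this class, the reaction energy at B3LYP-D3(BJ)/def2-TZVP is estimated as the one at B3LYP-D3(BJ)/def2-SVP plus 7.1 kcal/mol, with a margin of 1.0 kcal/mol (how far that span reaches from its median); it is the shift's spread that the margin measures: how near either level comes to the true value is another matter. This step by the rule: -64.9 kcal/mol plus 7.1 kcal/mol comes to -57.8 kcal/mol; the calculation at B3LYP-D3(BJ)/def2-TZVP has -58.1 kcal/mol; the two values lie 0.3 kcal/mol apart, inside the margin. With the geometries unchanged, a better level, ωB97M-V/def2-TZVP, gives this step a reaction energy of -68.6 kcal/mol.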